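`CC[N+:1](=[CH2:5])[O-:3].C[C:2]([N+](=O)[O-])=[CH2:8]`

An ethyl group sits on N1, and a methyl group and a nitro group sit on C2, in the reaction `CC[N+:1](=[CH2:5])[O-:3].C[C:2]([N+](=O)[O-])=[CH2:8]>>CC[N:1]1[CH2:5][CH2:8][C@:2](C)([N+](=O)[O-])[O:3]1`. The step drawn here, read from left to right, is a 1,3-dipolar cycloaddition of a nitrone to an alkene. The nitrone `[CH2:5]=[N+:1]([O-:3])CC` carries a formal positive charge on N1 and a formal negative charge on O3; N1 is double-bonded to the methylene carbon C5 and single-bonded to O3. The alkene `[CH2:8]=[C:2](C)[N+](=O)[O-]` has its double bond between C2 and the methylene carbon C8. The product `CC[N:1]1[CH2:5][CH2:8][C@:2](C)([N+](=O)[O-])[O:3]1` is a saturated ring of five atoms, running from N1 through C5, C8, C2 and O3 back to N1. On the product side, C5-C8 is a new bond between the two methylene carbons of the partners, and O3-C2 is a new bond between the nitrone oxygen and the alkene carbon that bears the methyl and nitro groups. C5-N1 drops to a single bond, and C8-C2 drops to a single bond. N1 and O3 carry no formal charge in the product. C2 there bears four different substituents, namely O3, C8, the methyl group and the nitro group, and is drawn with one defined configuration. One set of geometries, optimised at B3LYP-D3(BJ)/def2-SVP, serves both levels; the energies are electronic, in the gas phase; a reaction energy is the difference between the separate, relaxed molecules of the two sides. The reaction energy of this step is -38.0 kcal/mol at M06-2X/def2-TZVP, -39.6 kcal/mol at ωB97M-V/def2-TZVP; that is a shift of -1.6 kcal/mol. For this class (482 counted steps), shifts run from -2.5 kcal/mol to -0.8 kcal/mol in eight cases of ten, with a median of -1.6 kcal/mol; this step, one of those counted, lies inside that span. As to a further step of the class, take 1.6 kcal/mol off its reaction energy at M06-2X/def2-TZVP to estimate the one at ωB97M-V/def2-TZVP; the margin is 0.9 kcal/mol (how far the span above reaches from its median); the margin tells how well the one level can stand in for the other in this class, not how accurate either is. Worked on this step, -38.0 kcal/mol less 1.6 kcal/mol makes -39.6 kcal/mol: the value at ωB97M-V/def2-TZVP, to the tenth.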